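`CC(C)[C:8]#[N+:4][O-:3].CO[C:7](C)=[CH2:1]`

Two bonds have to be made here: C8-C1 forms between the carbon of the nitrile oxide and the methylene end of the alkene, and O3-C7 forms between the oxide oxygen and the alkene carbon that carries the methoxy and methyl groups. Nothing is cut outright. As the structures are drawn, C8-N4 drops to a double bond and C1-C7 drops to a single bond. The starting materials are `CC(C)[C:8]#[N+:4][O-:3]` and `CO[C:7](C)=[CH2:1]`, and what comes out is `CO[C@:7]1(C)[O:3][N:4]=[C:8](C(C)C)[CH2:1]1`. In that product the oxygen of the new ring sits on the same carbon as the methoxy group, and the isopropyl group stays on C8.

At the saddle point the reacting atoms C1, C7, O3, N4 and C8 form a ring of five atoms. The saddle point and the minima on both sides of it were optimised at B3LYP-D3(BJ)/def2-SVP in the gas phase; each other level named below is a single point on those structures.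

For anyone planning with such a number, two questions are open. How high is the climb from the two free molecules to this saddle point? And how does that number differ when the same structures are handed to another level?

A word on conventions before any energy appears: energies are given in electronic energy at B3LYP-D3(BJ)/def2-SVP in the gas phase, unless something else is named, and a barrier is counted from the separated molecules.

On the height of the climb, keeping the structures of the saddle point and of the minima on both sides as B3LYP-D3(BJ)/def2-SVP gave them, the barrier in electronic energy above the separated molecules in the gas phase is 9.6 kcal/mol at B3LYP-D3(BJ)/def2-SVP, 10.5 kcal/mol at PBE0-D3(BJ)/def2-SVP and 13.2 kcal/mol at PBE0-D3(BJ)/def2-TZVP.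

The energy of the ring closure as a whole deserves a paragraph of its own. With the geometry's own level the calculation finds a reaction energy of -45.2 kcal/mol in electronic energy between the separate, relaxed molecules of the two sides at B3LYP-D3(BJ)/def2-SVP in the gas phase. Next in the series stands a reaction energy of -51.5 kcal/mol in electronic energy between the separate, relaxed molecules of the two sides at PBE0-D3(BJ)/def2-SVP//B3LYP-D3(BJ)/def2-SVP in the gas phase. The third entry is a reaction energy of -47.7 kcal/mol in electronic energy between the separate, relaxed molecules of the two sides at PBE0-D3(BJ)/def2-TZVP//B3LYP-D3(BJ)/def2-SVP in the gas phase.

Now the shifts of the barrier against the geometry's own level, in the same order of levels. For the second of the three levels, in electronic energy in the gas phase, the change from B3LYP-D3(BJ)/def2-SVP to PBE0-D3(BJ)/def2-SVP//B3LYP-D3(BJ)/def2-SVP moves the barrier, counted from the separated molecules, by 1.0 kcal/mol, which counts as about the same. For the third, in electronic energy in the gas phase, the change from B3LYP-D3(BJ)/def2-SVP to PBE0-D3(BJ)/def2-TZVP//B3LYP-D3(BJ)/def2-SVP raises the barrier, counted from the separated molecules, by 3.6 kcal/mol.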